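`COC(OC)[C:10](=[O:8])[CH:3]=[C:2]=[O:9].FC(F)(F)[CH:6]=[O:5]>>COC(OC)[C:10]1=[CH:3][C:2](=[O:9])[O:5][C@H:6](C(F)(F)F)[O:8]1`

`Clc1ccccc1[C:10]([CH:3]=[C:2]=[O:9])=[O:8].FC(F)(F)[CH:6]=[O:5]>>FC(F)(F)[C@H:6]1[O:8][C:10](c2ccccc2Cl)=[CH:3][C:2](=[O:9])[O:5]1`

One class holds both reactions shown: taken from left to right as drawn, either one is a [4+2] cycloaddition of an alpha-oxoketene with a carbonyl compound to a 1,3-dioxin-4-one.

The single change between the two reactions is the group on C10: a dimethoxymethyl group in the dimethoxymethyl member, a 2-chlorophenyl group in the 2-chlorophenyl member. Each left-hand side has two separate molecules. One is the alpha-oxoketene, in which the ketone carbon C10 bears O8 and is joined through C3 to the ketene carbon C2, which bears O9. The other, common to both members, is an aldehyde with its carbonyl carbon C6 bearing O5 and a trifluoromethyl group. Each right-hand side has one molecule, whose ring runs through C10, C3, C2, O5, C6 and O8.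

The bonds that the right-hand side has and the left-hand side has not are O8-C6 and C2-O5, and they close the ring. No connection between two atoms is gone. Three double bonds of the left-hand side are single on the right: O8-C10 drops to a single bond, C3-C2 drops to a single bond, and C6-O5 drops to a single bond. C10-C3 rises to a double bond.

On both sides, the varied group stands directly on C10, an atom whose bonds change. On the left-hand side, C10 is the ketone carbon. On the right-hand side, it is the ring carbon between O8 and C3. C2, O5 and C6 lie further off from the group, across the ring.

Reactants and products keep the structures optimised at B3LYP-D3(BJ)/def2-SVP, at whichever level their energy is computed; either member's reaction energy is a difference between the separate, relaxed molecules of the two sides: right-hand side less left-hand side; which member has the lower, that is the more negative, reaction energy is said only for differences above 1.0 kcal/mol; what is compared throughout is the electronic reaction energy in the gas phase.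

For the reaction energy at B3LYP-D3(BJ)/def2-SVP the calculation returns -32.8 kcal/mol for the dimethoxymethyl member and -36.4 kcal/mol for the 2-chlorophenyl member: the 2-chlorophenyl member is lower in reaction energy by 3.6 kcal/mol.

The dimethoxymethyl member has a reaction energy of -32.8 kcal/mol at ωB97M-V/def2-TZVP, the 2-chlorophenyl member one of -33.0 kcal/mol, 0.2 kcal/mol from each other: no lower member is named.

The difference, the 2-chlorophenyl member's reaction energy less the dimethoxymethyl member's, is what a formal exchange would cost or give: the 2-chlorophenyl member's reaction forwards together with the dimethoxymethyl member's backwards.

On going from B3LYP-D3(BJ)/def2-SVP to ωB97M-V/def2-TZVP the reaction energy of the dimethoxymethyl member shifts by 0.0 kcal/mol, the one of the 2-chlorophenyl member by +3.4 kcal/mol; with its sign, the difference is -3.6 kcal/mol before and -0.2 kcal/mol after the change, 3.4 kcal/mol apart.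

For 824 pairs from 468 reactions of the class, the median shift of a reaction energy is 1.3 kcal/mol in size, the median change of a difference 0.6 kcal/mol; eight in ten differences change by 1.4 kcal/mol or less; of 551 pairs with a lower member at B3LYP-D3(BJ)/def2-SVP, that member is still the lower at ωB97M-V/def2-TZVP in 472, the other one in 1, and the call is too close in 78; this pair was itself counted.

For a pair of the class that was not counted, the difference at B3LYP-D3(BJ)/def2-SVP is kept as the estimate at ωB97M-V/def2-TZVP, with 1.4 kcal/mol either way covering eight cases out of ten; in 472 of the 551 ranked pairs the lower member stays the same; for a single reaction energy the median shift is 1.3 kcal/mol, two times the difference's 0.6 kcal/mol or more; agreement between the two settings is counted; the accuracy of either level is a separate matter.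

Held against that rule, this pair's difference changes by 3.4 kcal/mol, outside the rule's 1.4 kcal/mol; the ranking that can be given at B3LYP-D3(BJ)/def2-SVP, with the 2-chlorophenyl member lower, is too close to call at ωB97M-V/def2-TZVP.

How often such an estimate holds was counted on some computed cases of the class; for further cases it may hold less often.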